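Both paths start from the same two molecules. One is `C/[N+:8]([CH2-:3])=[CH:4]\c1ccc(F)cc1`: N8 bears a methyl group and a formal positive charge, C3 is a methylene end with a formal negative charge, and C4 carries a hydrogen and the fluorophenyl ring and is joined to N8 by a double bond. The other is the alkyne `CS[C:6]#[CH:9]`, where C6 carries the sulfur with its methyl group and C9 carries a hydrogen. Both paths join C3 and C4 to the two alkyne carbons, and both end in a neutral five-membered ring holding N8, C3, C4, C6 and C9. In either product C4-N8 drops to a single bond, and C6 and C9 stay linked by a ring double bond.

The fork lies in which end meets which. Among the carbons that react, C4 and C6 are the substituted ones, C3 and C9 the unsubstituted ones. The substituted carbon at unsubstituted carbon path is drawn as `C/[N+:8]([CH2-:3])=[CH:4]\c1ccc(F)cc1.CS[C:6]#[CH:9]>>CS[C:6]1=[CH:9][C@H:4](c2ccc(F)cc2)[N:8](C)[CH2:3]1`. Here C4-C9 forms and C3-C6 forms, which gives `CSC1=C[C@H](c2ccc(F)cc2)N(C)C1`. The substituted carbon at substituted carbon path is drawn as `C/[N+:8]([CH2-:3])=[CH:4]\c1ccc(F)cc1.CS[C:6]#[CH:9]>>CS[C:6]1=[CH:9][CH2:3][N:8](C)[C@@H:4]1c1ccc(F)cc1`. Here C4-C6 forms and C3-C9 forms, which gives `CS[C:6]1=[CH:9][CH2:3][N:8](C)[C@@H:4]1c1ccc(F)cc1`. The same atoms end up in the ring in a different sequence: C6 is bonded to C3 in one product and to C4 in the other.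

A note on terms: the bond orders are of Wiberg's kind, in the IAO basis and the charges are IAO charges, at B3LYP-D3(BJ)/def2-SVP. How long are the new bonds on each path at the transition state, and how far have they come? What barrier does each path show from the shared starting pair, and does one stand clear of the other? Do the charges on the reacting atoms tell the paths apart? And what do the two products come to?

At the transition state of each path, the reacting atoms form a ring of five atoms. Take the substituted carbon at unsubstituted carbon path. C4-C9 at the transition state of the substituted carbon at unsubstituted carbon path, 2.46 Å, is shorter than C3-C6, 2.56 Å. Now the substituted carbon at substituted carbon path, with its own pair of new bonds. C3-C9 at the transition state of the substituted carbon at substituted carbon path, 2.47 Å, is shorter than C4-C6, 2.69 Å. As for progress along the path, the transition state is early in both paths.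

Next comes the energy question, with one shared starting point for both paths. Barriers are counted from the separated molecules; unless something else is named they are given in electronic energy, in the gas phase, at ωB97M-V/def2-TZVP//B3LYP-D3(BJ)/def2-SVP. Set side by side, the barrier in electronic energy above the separated molecules at ωB97M-V/def2-TZVP//B3LYP-D3(BJ)/def2-SVP in the gas phase on the substituted carbon at unsubstituted carbon path, -4.9 kcal/mol, and that on the substituted carbon at substituted carbon path, -4.3 kcal/mol, are about the same. Stated as a spacing, the barrier in electronic energy above the separated molecules at ωB97M-V/def2-TZVP//B3LYP-D3(BJ)/def2-SVP in the gas phase of the substituted carbon at substituted carbon path and that of the substituted carbon at unsubstituted carbon path lie 0.6 kcal/mol apart, which counts as about the same. The substituted carbon at unsubstituted carbon path and the substituted carbon at substituted carbon path lie too close to name a winner.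

What about the charges at the saddle points? The two alkyne carbons show a charge of -0.28 e on C9 at the transition state of the substituted carbon at unsubstituted carbon path and a charge of -0.24 e on C6. Next to that stand a charge of -0.25 e on C6 at the transition state of the substituted carbon at substituted carbon path and a charge of -0.27 e on C9. For the other two reacting atoms, the two paths are about the same in the charge on C4 and the charge on C3, all at the transition state.

How do the two ring products compare in energy? The reaction energy in electronic energy between the separate, relaxed molecules of the two sides at ωB97M-V/def2-TZVP//B3LYP-D3(BJ)/def2-SVP in the gas phase on the substituted carbon at unsubstituted carbon path, -92.1 kcal/mol, is lower than that on the substituted carbon at substituted carbon path, -90.3 kcal/mol. A further pair of barriers comes from the level used for the geometries. The barrier in electronic energy above the separated molecules at B3LYP-D3(BJ)/def2-SVP in the gas phase on the substituted carbon at unsubstituted carbon path, -6.3 kcal/mol, and that on the substituted carbon at substituted carbon path, -6.4 kcal/mol, are about the same.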